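`O=c1o[cH:2][cH:3][cH:1][cH:5]1.C1CC1[CH:8]=[CH2:6]>>O=C1O[C@@H:2]2[CH:3]=[CH:1][C@H:5]1[C@@H:8](C1CC1)[CH2:6]2`

`O=c1o[cH:2][cH:3][cH:1][cH:5]1.c1cc([CH:8]=[CH2:6])ccn1>>O=C1O[C@H:2]2[CH:3]=[CH:1][C@@H:5]1[C@H:8](c1ccncc1)[CH2:6]2`

Taken from left to right as drawn, each of the two reactions is a Diels-Alder reaction of a 2-pyrone with an alkene.

The single change: the cyclopropyl member has a cyclopropyl group on C8, and the 4-pyridyl member has a 4-pyridyl group there, attached through the ring carbon opposite the nitrogen. Left-hand side, both members: two separate molecules. One is the pyrone, a six-membered ring holding the ring oxygen and a carbonyl carbon. C2 is bonded to the ring oxygen, C5 to the carbonyl carbon, and C3 and C1 lie between them. The other is an alkene made of C8 and C6, with C6 the bare methylene end. Right-hand side, both members: one bridged lactone. New bonds for both: C5-C8 forms and C2-C6 forms. No drawn bond breaks. C8-C6 drops to a single bond. In the pyrone ring, C3-C2 and C5-C1 drop to single bonds, and C1-C3 rises to a double bond. C2 and C5 are now the bridgeheads, joined by three two-atom bridges: the ring oxygen with the carbonyl carbon, C3 with C1, and C6 with C8. Where the group sits: directly on C8, an atom whose bonds change. On the left, C8 is the substituted alkene carbon, double-bonded to C6. On the right, C8 is a saturated bridge carbon bonded to C5 and C6, with the group on it.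

At neither level is a structure relaxed again: reactants and products stand as optimised at B3LYP-D3(BJ)/def2-SVP; lower means more negative or less positive, and a lower member is named only where the two differ by more than 1.0 kcal/mol; both reaction energies are defined alike: the difference between the separate, relaxed molecules of the two sides, with the left-hand side subtracted; gas phase and electronic energy are common to the four reaction energies.

At B3LYP-D3(BJ)/def2-SVP the reaction energy of the cyclopropyl member is -25.6 kcal/mol and that of the 4-pyridyl member -23.4 kcal/mol; the two differ by 2.2 kcal/mol, with the cyclopropyl member the lower.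

At ωB97M-V/def2-TZVP the cyclopropyl member shows a reaction energy of -30.7 kcal/mol, the 4-pyridyl member one of -29.0 kcal/mol: a difference of 1.7 kcal/mol, and the cyclopropyl member lies lower.

On paper, the 4-pyridyl member's reaction forwards and the cyclopropyl member's backwards add up to an exchange, whose energy is the 4-pyridyl member's reaction energy less the cyclopropyl member's.

Between B3LYP-D3(BJ)/def2-SVP and ωB97M-V/def2-TZVP the shifts in reaction energy are -5.1 kcal/mol for the cyclopropyl member, -5.6 kcal/mol for the 4-pyridyl member; that takes the difference from +2.2 kcal/mol to +1.7 kcal/mol: a change of 0.5 kcal/mol.

Within the class (168 counted pairs from 123 reactions), by size, reaction energies shift by 5.1 kcal/mol in the median and differences change by 0.6 kcal/mol; eight in ten differences change by no more than 1.3 kcal/mol; a lower member can be named at B3LYP-D3(BJ)/def2-SVP in 118 pairs: at ωB97M-V/def2-TZVP the same member is lower in 94, the other in none, and the call is too close in 24; this pair is one of the pairs counted for the class.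

If a further pair from the class is to be judged, the difference at ωB97M-V/def2-TZVP can be put equal to the one at B3LYP-D3(BJ)/def2-SVP, a rule that is off by 1.3 kcal/mol or less eight times out of ten; the lower member stays the lower in 94 of 118 pairs that can be ranked; one reaction energy alone shifts by 5.1 kcal/mol in the median, at least double the 0.6 kcal/mol of a difference; the accuracy of either level is not what these counts test.

In this pair the difference changes by 0.5 kcal/mol, within the rule's 1.3 kcal/mol; the ranking is the same both times: the cyclopropyl member lies lower at B3LYP-D3(BJ)/def2-SVP and at ωB97M-V/def2-TZVP.

How often such an estimate holds was counted on some computed cases of the class; for further cases it may hold less often.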